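Let us put the same two starting molecules on the board for both paths: `O=[C:1]=[C:2](F)F` and `CC[C:6]#[C:3]F`. In the one, C1 is the carbonyl carbon, doubly bonded to oxygen and to C2, and C2 carries two fluorines. In the other, C3 and C6 share a triple bond; C3 carries a fluorine and C6 carries the ethyl group. Four carbons are in play, and each path joins them into a four-membered ring by making two new bonds. What differs is the pairing.

We can write the one pairing as `O=[C:1]=[C:2](F)F.CC[C:6]#[C:3]F>>CC[C:6]1=[C:3](F)[C:2](F)(F)[C:1]1=O`. Here C1-C6 forms and C2-C3 forms, and we arrive at `CCC1=C(F)C(F)(F)C1=O`, with the carbonyl carbon bonded to the ethyl-bearing carbon and the carbon with two fluorines bonded to the carbon with one. The other pairing is `O=[C:1]=[C:2](F)F.CC[C:6]#[C:3]F>>CC[C:6]1=[C:3](F)[C:1](=O)[C:2]1(F)F`. Here C1-C3 forms and C2-C6 forms, and we arrive at `CC[C:6]1=[C:3](F)[C:1](=O)[C:2]1(F)F`, where the neighbours are swapped: the carbonyl carbon is bonded to the carbon with one fluorine, and the carbon with two fluorines is bonded to the ethyl-bearing carbon. On both sides of the fork, C2-C1 drops to a single bond, and C3-C6 goes from the triple bond we drew to a double bond in the ring.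

Before we go on, one convention for the discussion: by bond order is meant the Wiberg bond order in the IAO basis, by charge the IAO charge, at B3LYP-D3(BJ)/def2-SVP.

Now the open questions. How far has each new bond come at each transition state? Within a path, does one of the two new bonds run ahead of its partner, and is it the same kind of bond on both paths? How high is each barrier, and which path has the lower one? And where do the two transition states differ?

We begin with the pairing that joins the ethyl-bearing carbon to the carbonyl carbon. The optimised structure has C2-C3 at 2.80 Å and C1-C6 at 1.91 Å at the transition state of the heavier-group carbon to carbonyl carbon path. Of these two contacts, C1-C6 is further along than C2-C3 at the transition state of the heavier-group carbon to carbonyl carbon path.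

Now we swap partners and join the fluorine-bearing carbon to the carbonyl carbon. The rival structure shows C2-C6 at 2.87 Å and C1-C3 at 2.04 Å at the transition state of the lighter-group carbon to carbonyl carbon path. We ask the same thing of this pair of contacts. At the transition state of the lighter-group carbon to carbonyl carbon path, C1-C3 is further along than C2-C6. And where do these saddle points stand on the way from the two molecules to the ring? The transition state is early in both paths.

Time for the energies. Unless the sentence names something else, read every energy as electronic energy at ωB97M-V/def2-TZVP on geometries from B3LYP-D3(BJ)/def2-SVP in the gas phase and every barrier as measured from the separated molecules. Side by side on the board, going from the lighter-group carbon to carbonyl carbon path to the heavier-group carbon to carbonyl carbon path raises the barrier in electronic energy above the separated molecules at ωB97M-V/def2-TZVP//B3LYP-D3(BJ)/def2-SVP in the gas phase by 2.0 kcal/mol, from 6.4 kcal/mol to 8.4 kcal/mol. At this fork, the lighter-group carbon to carbonyl carbon path is favoured over the heavier-group carbon to carbonyl carbon path, of the paths computed.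

Where do the two saddle points differ? We look at the carbons of `O=[C:1]=[C:2](F)F` and find that the two paths are about the same in the charge on C2 and the charge on C1, all at the transition state. Our attention goes to the other molecule. At its two carbons the calculation has a charge of 0.31 e on C3 at the transition state of the heavier-group carbon to carbonyl carbon path and a charge of -0.07 e on C6. On the rival path it has a charge of 0.24 e on C3 at the transition state of the lighter-group carbon to carbonyl carbon path and a charge of -0.02 e on C6.

What of the rings at the end of each path? The reaction energy in electronic energy between the separate, relaxed molecules of the two sides at ωB97M-V/def2-TZVP//B3LYP-D3(BJ)/def2-SVP in the gas phase on the lighter-group carbon to carbonyl carbon path, -88.9 kcal/mol, and that on the heavier-group carbon to carbonyl carbon path, -88.4 kcal/mol, are about the same.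

A second look at the barriers comes from the geometry calculation itself, where the barrier in electronic energy above the separated molecules at B3LYP-D3(BJ)/def2-SVP in the gas phase on the heavier-group carbon to carbonyl carbon path, 3.8 kcal/mol, is higher than that on the lighter-group carbon to carbonyl carbon path, 2.0 kcal/mol.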